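In `N#CC[C:1]#[N+:3][S-:2].C[C:8](C)=[N:9]C(F)(F)F>>C[C:8]1(C)[C:1](CC#N)=[N:3][S:2][N:9]1C(F)(F)F`, the bonds that have to be made are C1-C8 and S2-N9, and no bond between two atoms has to be broken outright. As drawn, from left to right, this step is a 1,3-dipolar cycloaddition of a nitrile sulfide to an imine. This way round is one of two ways in which these two partners could add; calculation alone does not settle which way such partners take in an experiment. The nitrile sulfide `N#CC[C:1]#[N+:3][S-:2]` has a chain of three reacting atoms, C1, N3 and S2, with a triple bond between C1 and N3, a formal positive charge on N3 and a formal negative charge on S2. C1 also carries a cyanomethyl group, a methylene carbon joined to a cyano group. The imine `C[C:8](C)=[N:9]C(F)(F)F` has a double bond between C8 and N9; C8 carries two methyl groups, and N9 carries a trifluoromethyl group. The product `C[C:8]1(C)[C:1](CC#N)=[N:3][S:2][N:9]1C(F)(F)F` is a five-membered ring of C1, N3, S2, N9 and C8, with no formal charges. C8-N9 drops to a single bond, and C1-N3 is a double bond on the product side. In the ring, S2 stands between N3 and N9. C8 has C1, N9 and its two methyl groups as neighbours, and N9 has S2, C8 and the carbon of the trifluoromethyl group. C1 has N3, C8 and the methylene carbon. Each reaction energy is taken between the separate, relaxed molecules of the two sides; the geometries come from B3LYP-D3(BJ)/def2-SVP and stay the same at both levels; electronic energies in the gas phase are used throughout. This step's reaction energy reads -34.7 kcal/mol at M06-2X/def2-TZVP and -39.8 kcal/mol at ωB97M-V/def2-TZVP, a shift of -5.1 kcal/mol. In this class, with 69 steps counted, the same change of level shifts the reaction energy by -4.5 kcal/mol in the median, by -5.3 kcal/mol to -3.7 kcal/mol in eight of ten; not among those counted, this step lies inside that span. With a further step of this class in hand, take 4.5 kcal/mol off its reaction energy at M06-2X/def2-TZVP to estimate the one at ωB97M-V/def2-TZVP, allowing 0.8 kcal/mol, as far as that span reaches from the median; it is the shift's spread that the margin measures: how near either level comes to the true value is another matter. Applied to this step, the rule turns -34.7 kcal/mol into -39.2 kcal/mol (less 4.5 kcal/mol), against -39.8 kcal/mol at ωB97M-V/def2-TZVP; the two values lie 0.6 kcal/mol apart, inside the margin.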